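All right, let us start from the two molecules on the board. In `O=[C:2]=[CH:8]Br`, C8 carries a bromine and a hydrogen, and it is doubly bonded to C2, which is in turn doubly bonded to its own oxygen. In `CC(C)[CH:4]=[O:1]`, C4 carries an isopropyl group and a hydrogen, and it is doubly bonded to O1.

Now the other side of the arrow. The drawing of `CC(C)[C@@H:4]1[C@@H:8](Br)[C:2](=O)[O:1]1` tells us what has to happen: C8-C4 forms and C2-O1 forms, while C8-C2 drops to a single bond and C4-O1 drops to a single bond. The product is a ring of four atoms, namely C4, C8, C2 and O1, with the bromine on C8, the isopropyl group on C4, and C2 still holding its other oxygen as a carbonyl group.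

The saddle point of this step and the minima on both sides were optimised at B3LYP-D3(BJ)/def2-SVP. Every other level we discuss today is a single point on those structures. So we have three questions. How high is the barrier at each level? What does the reaction energy come to at each? And how far does each barrier stand from the one at the level of the geometry?

Barriers are counted from the separated molecules; unless something else is named they are given in electronic energy, in the gas phase, at B3LYP-D3(BJ)/def2-SVP. Our reference line on the board is a barrier of 14.1 kcal/mol in electronic energy above the separated molecules at B3LYP-D3(BJ)/def2-SVP in the gas phase.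

We now go through the other levels, one functional after another. The first line below the reference holds a barrier of 16.9 kcal/mol in electronic energy above the separated molecules at B3LYP/6-31G(d)//B3LYP-D3(BJ)/def2-SVP in the gas phase. Beneath it we write a barrier of 17.7 kcal/mol in electronic energy above the separated molecules at ωB97X-D/def2-SVP//B3LYP-D3(BJ)/def2-SVP in the gas phase. The next line carries a barrier of 18.7 kcal/mol in electronic energy above the separated molecules at M06-2X/def2-TZVP//B3LYP-D3(BJ)/def2-SVP in the gas phase. The bottom line carries a barrier of 17.7 kcal/mol in electronic energy above the separated molecules at ωB97M-V/def2-TZVP//B3LYP-D3(BJ)/def2-SVP in the gas phase.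

What about the two ends of the step, the starting molecules and the product? Our reference column starts with a reaction energy in electronic energy between the separate, relaxed molecules of the two sides at B3LYP-D3(BJ)/def2-SVP in the gas phase that comes to -36.7 kcal/mol. Under it we note a reaction energy in electronic energy between the separate, relaxed molecules of the two sides at B3LYP/6-31G(d)//B3LYP-D3(BJ)/def2-SVP in the gas phase that comes to -32.9 kcal/mol. The next entry is a reaction energy in electronic energy between the separate, relaxed molecules of the two sides at ωB97X-D/def2-SVP//B3LYP-D3(BJ)/def2-SVP in the gas phase that comes to -41.4 kcal/mol. After that we write a reaction energy in electronic energy between the separate, relaxed molecules of the two sides at M06-2X/def2-TZVP//B3LYP-D3(BJ)/def2-SVP in the gas phase that comes to -36.2 kcal/mol. The column closes with a reaction energy in electronic energy between the separate, relaxed molecules of the two sides at ωB97M-V/def2-TZVP//B3LYP-D3(BJ)/def2-SVP in the gas phase that comes to -37.7 kcal/mol.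

That leaves the third question, and we keep the same order of lines. Starting at the top, in electronic energy in the gas phase, the change from B3LYP-D3(BJ)/def2-SVP to B3LYP/6-31G(d)//B3LYP-D3(BJ)/def2-SVP raises the barrier, counted from the separated molecules, by 2.8 kcal/mol. On the line beneath, in electronic energy in the gas phase, the change from B3LYP-D3(BJ)/def2-SVP to ωB97X-D/def2-SVP//B3LYP-D3(BJ)/def2-SVP raises the barrier, counted from the separated molecules, by 3.7 kcal/mol. Moving down one line, in electronic energy in the gas phase, the change from B3LYP-D3(BJ)/def2-SVP to M06-2X/def2-TZVP//B3LYP-D3(BJ)/def2-SVP raises the barrier, counted from the separated molecules, by 4.7 kcal/mol. And on the bottom line, in electronic energy in the gas phase, the change from B3LYP-D3(BJ)/def2-SVP to ωB97M-V/def2-TZVP//B3LYP-D3(BJ)/def2-SVP raises the barrier, counted from the separated molecules, by 3.6 kcal/mol.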